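`CC(C)C/[CH:4]=[CH:6]/[O:8][CH2:1]/[CH:3]=[CH:5]\C`

Six atoms carry every change of bonding in this step, and at the saddle point they close into a ring: C1, C3, C5, C4, C6 and O8. The calculation assigns this ring of the reacting atoms a boat shape. The starting material `CC(C)C/[CH:4]=[CH:6]/[O:8][CH2:1]/[CH:3]=[CH:5]\C` is an open chain in which O8 links two unsaturated arms. On one side O8 is bonded to C6, which is doubly bonded to C4, and C4 bears the isobutyl group. On the other side O8 is bonded to the methylene carbon C1, which leads to the double bond between C3 and C5, and C5 bears a methyl group.

Read against the product `CC(C)C[C@H:4]([C@@H:5](C)[CH:3]=[CH2:1])[CH:6]=[O:8]`, the changes are plain. C4-C5 forms, and O8-C1 breaks. C6-O8 rises to a double bond, which leaves an aldehyde group at C6. C1-C3 rises to a double bond, which gives a terminal vinyl group. C4-C6 drops to a single bond, and C3-C5 drops to a single bond. One bond forms and one breaks, and both C4 and C5 become stereocentres in the product.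

How high is the saddle point above the open chain, and how far does the answer differ with the level at which the energy is evaluated? What does the dispersion term contribute? These questions need a convention: the level is B3LYP-D3(BJ)/def2-SVP in the gas phase and the energies are given in electronic energy, unless something else is named; a barrier is counted from the reactant at its lowest located minimum. The saddle point and the minima on both sides were optimised at that level only, and every other level named below is an energy evaluation on those structures.

The shifts are taken up ahead of the barriers themselves. With the basis set of the optimisation kept and only the dispersion correction in question, at B3LYP-D3(BJ)/def2-SVP, in electronic energy, the D3(BJ) dispersion term lowers the barrier, counted from the reactant at its lowest located minimum, by 3.3 kcal/mol. Turning to the other levels in sequence, going from B3LYP-D3(BJ)/def2-SVP to M06-2X/6-311+G(d,p)//B3LYP-D3(BJ)/def2-SVP, in electronic energy in the gas phase, raises the barrier, counted from the reactant at its lowest located minimum, by 6.6 kcal/mol. For the remaining level, going from B3LYP-D3(BJ)/def2-SVP to PBE0-D3(BJ)/def2-TZVP//B3LYP-D3(BJ)/def2-SVP, in electronic energy in the gas phase, raises the barrier, counted from the reactant at its lowest located minimum, by 2.3 kcal/mol.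

What these statements cover is one saddle point and five levels. For the barriers themselves, with the saddle point and the minima on both sides kept as optimised at B3LYP-D3(BJ)/def2-SVP, the barrier in electronic energy above the reactant at its lowest located minimum in the gas phase comes to 31.1 kcal/mol at B3LYP-D3(BJ)/def2-SVP, 34.4 kcal/mol at B3LYP/def2-SVP, 30.1 kcal/mol at B3LYP-D3(BJ)/6-31G(d), 37.7 kcal/mol at M06-2X/6-311+G(d,p) and 33.4 kcal/mol at PBE0-D3(BJ)/def2-TZVP.

The energy of the step from open chain to aldehyde is a separate question, taken here at the level of the geometry and at one of the single-point levels. For the level of the optimisation the computed result is a reaction energy in electronic energy between the separate, relaxed molecules of the two sides at B3LYP-D3(BJ)/def2-SVP in the gas phase that comes to -13.0 kcal/mol. The second evaluation yields a reaction energy in electronic energy between the separate, relaxed molecules of the two sides at M06-2X/6-311+G(d,p)//B3LYP-D3(BJ)/def2-SVP in the gas phase that comes to -14.4 kcal/mol.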